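`Cl[C:2]1=[CH:7][CH:1]=[CH:4]C1.O=C[C:3](F)=[CH2:6]`

On seeing the two structures, the forecaster thought of a single ring-closing event in which the four-carbon unit of the chlorinated five-membered ring should close onto the double bond of the fluorinated aldehyde. The drawn structures give the bookkeeping. Two new bonds appear, C2-C3 forms and C4-C6 forms, and the product is a bicyclic skeleton that carries chlorine on C2 and both fluorine and the aldehyde group on C3. C6 is a methylene end, and C4 bears only hydrogen.

The forecaster reasoned that the two contacts should develop unevenly. It reasoned that C6 would be the carbon made most electrophilic by the conjugated carbonyl group, and that its pairing with the unsubstituted C4 should therefore be the readier contact. The C4-C6 distance was accordingly expected to be the shorter one at the saddle point. For C2-C3 the forecaster argued that two substituted carbons would have to meet, with repulsion expected between the lone pairs of the two halogens, so that this distance should remain the longer one. On the barrier, the forecaster assumed that chlorine on the terminus would pull electron density out of the four-carbon unit, and that this should add to the cost. It thought further that the exo arrangement would forgo some stabilisation, which should add a further increment. Finally, the forecaster judged that the ring would lock the four-carbon unit in its reactive shape, and that the saddle point should therefore be reached before the double bonds had given up much of their character, that is, early.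

For the naming of the computed quantities, partner A is `Cl[C:2]1=[CH:7][CH:1]=[CH:4]C1`, which bears C1, C2, C4 and C7, and partner B is `[CH2:6]=[C:3](F)C=O`, which bears C3 and C6. In the calculation the reacting atoms form a ring of six atoms at the transition state, in the exo arrangement and with the aldehyde carbonyl group s-cis to the C3-C6 double bond, and the path runs in one stage. The geometry of the substituted contact comes next: the optimised saddle point has a C2-C3 distance of 2.66 Å at the transition state. On this separation, the forecast of 2.52 Å for C2-C3 came out 0.14 Å too short, which counts as a hit. The methylene contact is the other question, and here the same structure shows a C4-C6 distance of 2.00 Å. The forecast of 2.08 Å for C4-C6 came out 0.08 Å too long, which counts as a hit.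

How far each bond has come is a matter of bond orders; throughout, bond orders are Wiberg bond orders in the IAO basis and charges are IAO charges. By that count, C2-C3 stands at 18% of its change in bond order at the transition state, whereas C4-C6 stands at 50% of its change in bond order. The imaginary mode divides its motion in the same sense, in that C4-C6 makes up 89% of the stretching of the two forming bonds in the imaginary mode. The mean is what speaks to the position of the saddle point: on average the two forming bonds stand at 34% of their change in bond order at the transition state. As to that position along the path, the blind forecast that the transition state would be early holds: the saddle point is early.

The energies remain, and a convention is needed for them: barriers are counted from the separated molecules; unless something else is named they are given in electronic energy, in the gas phase, at B3LYP-D3(BJ)/def2-SVP. The cost of reaching the saddle point can be divided between the two molecules, and the electronic distortion energy of partner A at B3LYP-D3(BJ)/def2-SVP in the gas phase, 13.1 kcal/mol, is larger than that of partner B, 9.6 kcal/mol. Set against these costs is an electronic interaction energy of -17.7 kcal/mol between the two distorted partners at the transition state at B3LYP-D3(BJ)/def2-SVP in the gas phase. The climb itself comes out as a barrier of 5.1 kcal/mol in electronic energy above the separated molecules at B3LYP-D3(BJ)/def2-SVP in the gas phase. Regarding that height, the blind forecast of 14.5 kcal/mol for the barrier in electronic energy above the separated molecules at B3LYP-D3(BJ)/def2-SVP in the gas phase came out 9.4 kcal/mol too high. B3LYP-D3(BJ)/def2-SVP puts this step's barrier too low: on the same geometries ωB97M-V/def2-TZVP gives 13.0 kcal/mol.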